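Let us start with what we can draw on the board. One partner is `[CH:1]#[N+:3][CH2-:6]`. C1 carries one hydrogen and a triple bond to N3, N3 carries the positive charge, and C6 is a methylene end with the negative charge. The other partner is `COC(OC)[C:7](C)=[CH2:8]`. C8 is the methylene end of its double bond and carries two hydrogens. C7, at the other end of that double bond, carries a methyl group and a carbon bearing two methoxy groups.

Each partner offers two reacting ends, and they can pair up in two ways. That is our fork. Path 1 is `[CH:1]#[N+:3][CH2-:6].COC(OC)[C:7](C)=[CH2:8]>>COC(OC)[C@@:7]1(C)[CH2:6][N:3]=[CH:1][CH2:8]1`, and there C1-C8 forms and C6-C7 forms. Path 2 is `[CH:1]#[N+:3][CH2-:6].COC(OC)[C:7](C)=[CH2:8]>>COC(OC)[C@@:7]1(C)[CH:1]=[N:3][CH2:6][CH2:8]1`, and there C1-C7 forms and C6-C8 forms. Path 2 joins the two methylene ends to each other, and path 1 joins each methylene end to the opposite kind of carbon. Each product as drawn holds a five-membered ring with one nitrogen in it. C7 is bonded to C6 in the product of path 1 and to C1 in the product of path 2.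

When we talk about bonds changing, bond orders are Wiberg bond orders in the IAO basis, at B3LYP-D3(BJ)/def2-SVP. The C7-C8 double bond drops to a single bond and the C1-N3 triple bond drops to a double bond on both paths. What do we want to know at each saddle point? How long are the two new bonds, and how far has each one come? What barrier does each path have, and can the two barriers be told apart?

Take path 1 and bring the partners in. In the optimised structure, C1-C8 at the transition state of path 1, 2.39 Å, is shorter than C6-C7, 2.49 Å. As for the bond orders, C1-C8 has covered 26% of the way to its product bond order at the transition state of path 1, and C6-C7 has covered 23% of the way to its product bond order.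

Now we do the same for path 2. Here the calculation has it that C1-C7 at the transition state of path 2, 2.41 Å, is shorter than C6-C8, 2.48 Å. Turning to the bond orders, C1-C7 has covered 23% of the way to its product bond order at the transition state of path 2, and C6-C8 has covered 25% of the way to its product bond order.

Next we need the height of each saddle point. For all of our energies, the level is ωB97M-V/def2-TZVP//B3LYP-D3(BJ)/def2-SVP in the gas phase, the energies are given in electronic energy and a barrier is counted from the separated molecules, unless something else is named. With both paths starting from the same two molecules, the barrier in electronic energy above the separated molecules at ωB97M-V/def2-TZVP//B3LYP-D3(BJ)/def2-SVP in the gas phase on path 1, 8.3 kcal/mol, and that on path 2, 8.5 kcal/mol, are about the same. How wide is the gap between them? The barrier in electronic energy above the separated molecules at ωB97M-V/def2-TZVP//B3LYP-D3(BJ)/def2-SVP in the gas phase of path 2 and that of path 1 lie 0.2 kcal/mol apart, which counts as about the same. Path 1 and path 2 lie too close to name a winner.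

Let us go back to the saddle points and take one question at a time. Does either new bond stand out on path 1? At the transition state of path 1, C1-C8 and C6-C7 are about equally far along. And on path 2? C6-C8 and C1-C7 are about equally far along at the transition state of path 2. Where do the saddle points sit between the two ends of the reaction? The transition state is early in both paths.

How do the two reactions compare from end to end? The reaction energy in electronic energy between the separate, relaxed molecules of the two sides at ωB97M-V/def2-TZVP//B3LYP-D3(BJ)/def2-SVP in the gas phase on path 1, -76.0 kcal/mol, and that on path 2, -75.8 kcal/mol, are about the same. One more look at the barriers remains, this time with the energies taken at the geometry's own level: the barrier in electronic energy above the separated molecules at B3LYP-D3(BJ)/def2-SVP in the gas phase on path 1, 5.3 kcal/mol, and that on path 2, 5.7 kcal/mol, are about the same.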